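Two bonds have to be made in `CC(=O)[CH:4]=[N+:9]=[N-:1].CO/[CH:3]=[CH:7]/C>>CO[C@H:3]1[N:1]=[N:9][C@H:4](C(C)=O)[C@@H:7]1C`: C4-C7 and N1-C3. No bond is cut outright, yet C4-N9 and C7-C3 are double on the left of the arrow and single on the right. The step drawn here, read from left to right, is a 1,3-dipolar cycloaddition of a diazo compound to an alkene.

Who are the partners? On the left you have the diazo compound `CC(=O)[CH:4]=[N+:9]=[N-:1]`. Follow its chain of three atoms: C4, then N9, then N1. C4 is a carbon with one hydrogen, N9 carries the formal positive charge, and the terminal N1 carries the formal negative charge. Beside it stands the alkene `C/[CH:7]=[CH:3]/OC`, with its double bond between C3 and C7.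

What does each reacting atom bear? C4 carries an acetyl group, so a carbonyl carbon stands directly next to it. C3 carries a methoxy group through its oxygen, and C7 carries a methyl group. C3 and C7 each keep one hydrogen as well. The alkene is drawn with the methoxy group and the methyl group on opposite sides of its double bond. N1 and N9 carry no group at all.

Which end meets which? Read the labels. The new bond C4-C7 links the carbon with the acetyl group to the carbon with the methyl group. The new bond N1-C3 links the terminal nitrogen to the carbon with the methoxy group.

And the old bonds? C4-N9 drops to a single bond, and C7-C3 drops to a single bond. Between N1 and N9 a double bond is drawn on both sides of the arrow. The formal charges of the diazo compound are gone in the drawn product.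

Now walk round the product `CO[C@H:3]1[N:1]=[N:9][C@H:4](C(C)=O)[C@@H:7]1C`: C3, N1, N9, C4, C7, and back to C3. That makes a five-membered ring with one nitrogen-nitrogen double bond. The acetyl group stands on C4, next to N9, and the methoxy group stands on C3, next to N1. C7, with its methyl group, lies between those two carbons. All three ring carbons are drawn with a defined configuration.

At the saddle point, the reacting atoms form a ring of five atoms.

A bond's progress is the share made of its change in Wiberg bond order from end to end of the path; the energies, electronic, in the gas phase, at B3LYP-D3(BJ)/def2-SVP, count from the complex of the two partners. 24.3 kcal/mol is the barrier, -16.8 kcal/mol the reaction energy. At the saddle point C4-C7 measures 2.19 Å (bond order 0.37) and N1-C3 measures 2.26 Å (bond order 0.32). There the two forming bonds have come 36% of their way on the mean; in its class, 657 steps computed alike, the median is 34% and eight of ten lie between 27% and 39%: this step lies inside that span. Of these steps the half with a reaction energy of -23.3 kcal/mol or under has its saddle points at a median of 32%, the other half at 37%: in this class the bonds have come less far at the saddle points of the more downhill steps; this step is of the less downhill half. Its class beside two others computed alike, in the order of their median reaction energies; each gives that median and the median of how far the bonds have come at the saddle points: 1,461 steps of the kind a 1,3-dipolar cycloaddition of a nitrile oxide to an alkene: -34.6 kcal/mol, 26%; this step's own class, 657 steps: -23.3 kcal/mol, 34%; 409 steps of the kind a retro-hetero-Diels-Alder loss of carbon dioxide from a 3,6-dihydro-2-pyranone to a diene: -0.4 kcal/mol, 53%. For steps of this kind the more reliable ωB97M-V/def2-TZVP puts the reaction energy about 8 kcal/mol lower than B3LYP-D3(BJ)/def2-SVP does, which would make it about -25 kcal/mol for this step. At ωB97M-V/def2-TZVP the median reaction energy for this step's class would be about -31 kcal/mol in place of -23.3 kcal/mol. At ωB97M-V/def2-TZVP the median reaction energy for the 1,3-dipolar cycloaddition of a nitrile oxide to an alkene would be about -45 kcal/mol in place of -34.6 kcal/mol.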